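`O=[S@@:7](c1ncco1)[O:8][CH2:3][CH:1]=[CH2:2]>>O=[S:7](c1ncco1)([CH2:2][CH:1]=[CH2:3])=[O:8]`

`COc1cccc([S@@:7](=O)[O:8][CH2:3][CH:1]=[CH2:2])c1>>COc1cccc([S:7](=O)([CH2:2][CH:1]=[CH2:3])=[O:8])c1`

The pair shown is made of two reactions of a single class: from left to right as drawn, a [2,3] rearrangement of an allyl sulfinate to an allyl sulfone each time.

Both reactions are built on the same three-carbon allyl chain, C3, C1 and C2, and the same sulfur, S7, with its two oxygens, one of them O8. On the left-hand side of each stands the allyl sulfinate: S7 is singly bonded to O8, O8 is bonded to the methylene carbon C3, and the double bond of the chain lies between C1 and C2. On the right-hand side stands the allyl sulfone: S7 carries the chain through C2, and C3 is the terminal methylene. The new bond is C2-S7, and C3-O8 is lost. C2-C1 drops to a single bond, C1-C3 rises to a double bond, and O8-S7 rises to a double bond. One group is changed from member to member, and it sits on S7, an atom whose bonds change, on both sides of each reaction. In the oxazol-2-yl member it is an oxazole ring, joined to S7 through the ring carbon between its nitrogen and its oxygen. In the 3-methoxyphenyl member it is a benzene ring joined to S7 through one ring carbon, and its methoxy group stands on the ring carbon two bonds from that point of attachment.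

The reaction energies compared are electronic ones, for the gas phase; reactants and products keep the structures optimised at B3LYP-D3(BJ)/def2-SVP, at whichever level their energy is computed; one definition serves both members: right-hand side less left-hand side, taken between the reactant and the product, each at its lowest located minimum; two reaction energies within 1.0 kcal/mol of each other are too close to call; otherwise the more negative one is named as the lower. Taken at B3LYP-D3(BJ)/def2-SVP, the reaction energy is 5.2 kcal/mol in the oxazol-2-yl member's case and 1.4 kcal/mol in the 3-methoxyphenyl member's; the two differ by 3.8 kcal/mol, with the 3-methoxyphenyl member the lower. At B3LYP-D3(BJ)/def2-TZVP, -8.8 kcal/mol is computed as the reaction energy of the oxazol-2-yl member, -12.3 kcal/mol as that of the 3-methoxyphenyl member, so that the 3-methoxyphenyl member lies 3.5 kcal/mol lower. The 3-methoxyphenyl member's reaction energy less the oxazol-2-yl member's equals the energy of an exchange on paper, in which the 3-methoxyphenyl member's reaction runs forwards and the oxazol-2-yl member's backwards. From B3LYP-D3(BJ)/def2-SVP to B3LYP-D3(BJ)/def2-TZVP, -14.0 kcal/mol is the shift of the oxazol-2-yl member's reaction energy and -13.7 kcal/mol that of the 3-methoxyphenyl member's; with its sign, the difference is -3.8 kcal/mol before and -3.5 kcal/mol after the change, 0.3 kcal/mol apart. For 97 pairs from 65 reactions of the class, this change of level shifts a reaction energy by 14.0 kcal/mol and the difference within a pair by 0.4 kcal/mol, median sizes; in eight pairs out of ten the difference changes by at most 0.8 kcal/mol; ranking is possible at B3LYP-D3(BJ)/def2-SVP for 62 pairs: at B3LYP-D3(BJ)/def2-TZVP the ranking comes out the same in 54, opposite in none, too close to call in 8; that count includes this pair. For one more pair from the class, the difference at B3LYP-D3(BJ)/def2-SVP serves as the estimate at B3LYP-D3(BJ)/def2-TZVP, to within 0.8 kcal/mol eight times out of ten; of the 62 ranked pairs the ranking survives in 54; single reaction energies are shifted at least twice as much, 14.0 kcal/mol against 0.4 kcal/mol in the median; whether either level is right in itself, these counts do not say. Held against that rule, this pair's difference changes by 0.3 kcal/mol, within the rule's 0.8 kcal/mol; the 3-methoxyphenyl member stays the lower member, at B3LYP-D3(BJ)/def2-SVP and at B3LYP-D3(BJ)/def2-TZVP.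

How often such an estimate holds was counted on some computed cases of the class; for further cases it may hold less often.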